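The step is drawn here: `[Au+:3]<-1(<-[C:2](#[C:1]1c1cc(ccc1[NH2:4])-c1c2ccccc2[nH]c1-c1ccccc1)C)<-[C:5]1N(CCN1c1c(C)cc(C)cc1C)c1c(cc(cc1C)C)C>>[Au:3](<-[C:5]1N(CCN1c1c(C)cc(cc1C)C)c1c(cc(cc1C)C)C)[C:1]1=[C:2](C)[NH2+:4]c2ccc(-c3c(-c4ccccc4)[nH]c4c3cccc4)cc12`. The walk to the metal begins at the indole, which carries a phenyl group on the carbon beside its ring nitrogen. The neighbouring indole carbon is joined to an aniline ring, para to the amino nitrogen N4. The aniline carbon ortho to N4 bears the alkyne C1-C2, with C1 on the ring and a methyl group on C2, and both alkyne carbons are held side-on by Au3. The ligands of Au3 at the start include a dimesityl imidazolidinylidene carbene. The step is the attack of an ortho heteroatom on an aryl alkyne bound to gold. As drawn, C2-N4 forms, and Au3-C2 breaks. The new ring contains N4, C2, C1 and the aniline carbons that carry N4 and C1, while N4 keeps both hydrogens and Au3 holds C1 and C5. The origin of the energies and structures is OrbMol v2 (a neural network potential). The complex carries a single positive charge overall, and no counterion was included.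

The forecaster saw the structures, the type of step, the method and a remark on the start, and no number. The forecaster pictured the strongly donating saturated carbene opposite the alkyne pushing gold towards a slipped, nearly one-point hold on C1, leaving C2 to carry the growing positive charge and take the attack of N4. It judged the methyl group a mild help to that charge and only a mild source of crowding, and it took the mesityl groups to be too remote to matter, with gold on the far side of the alkyne from the incoming nitrogen. It rated the aniline nitrogen a modest nucleophile held near by the framework, yet saw the ring closure as strained, with the alkyne forced to bend considerably, and settled on a moderate barrier. The new carbon-nitrogen sigma bond and a strong gold-vinyl bond counted for the product, but the charge ended on a localised, acidic ammonium centre with only the remote indolyl group to polarise, which left the step mildly exothermic in its view. It placed the saddle point early to central, with the gold contact to C2 already stretched towards the nonbonded distance of the product.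

OrbMol v2 imitates ωB97M-V/def2-TZVPD; a small network taught at that level on similar steps corrected its electronic energies. Zero-point energy is left out of the electronic energies. Barriers are counted from the starting form, in gas-phase electronic energy. The computation finds a climb of 13.6 kcal/mol to the saddle point and a return barrier of 19.8 kcal/mol. The path was traced from a single starting conformer. For the barrier the guess was 12.0 kcal/mol, 1.6 kcal/mol too low. The second minimum sits 6.2 kcal/mol below the first. For end minus start the forecast came to -5.0 kcal/mol, 1.2 kcal/mol too high. At the saddle point C2-N4 is 2.30 Å, in the second minimum 1.52 Å. The guess for C2-N4 at the saddle, 2.00 Å, turned out 0.30 Å too short. At the saddle point Au3-C2 is 2.71 Å; it is 2.24 Å in the first minimum and 3.08 Å in the second minimum. On Au3-C2 in the transition structure the forecaster said 2.80 Å, which is 0.09 Å too long. Au3-C1 moves from 2.23 Å through 2.08 Å in the transition state to 2.04 Å. C1-C2 moves from 1.23 Å in the first minimum to 1.26 Å at the transition state and to 1.33 Å in the second minimum. The angle Au3-C1-C2 reads 106° in the transition state, against 74° in the first minimum and 130° in the second minimum. The angle C5-Au3-C1 is 175° at the saddle and 174° in the second minimum. The earlier and later steps of the cycle were left out.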